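Start with the bonds: in `Br[C@H:1]1[CH2:3][C:9](c2ccccc2)=[N:7]1>>Br/[CH:1]=[N:7]\[C:9](c1ccccc1)=[CH2:3]`, which bonds between the labelled atoms have to be made, and which have to be broken? As drawn, from left to right, this step is a four-electron ring opening of a 1-azetine.

Read the left-hand side with me. You have a ring of four atoms, and going round it you meet C1, C3, C9 and N7, with N7 bonded back to C1. What does each ring atom bear? C1 carries a bromine and one hydrogen, and with four different partners it is a stereocentre, drawn with one defined configuration. C3 is a methylene carbon with two hydrogens. C9 carries the phenyl group and stands in a double bond to N7. N7 bears nothing beyond its two ring neighbours.

Now, how many bonds break? One: C3-C1, the single bond between the methylene carbon and the carbon that bears bromine. How many bonds form between atoms that were unbonded in the reactant? None, as you can see by checking each pair of atoms on the two sides. The other three changes all fall on ring bonds that are already there. C3-C9 rises to a double bond. N7-C1 rises to a double bond. C9-N7 drops to a single bond. So all four bonds of the ring take part, and the bromine, the phenyl group and the hydrogens keep their atoms.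

What is new on the right? You now have an open chain with two double bonds, joined through N7, and C3 is a terminal methylene end. The stereocentre is gone, and in its place the new double bond has a drawn geometry, with the bromine and C9 on the same side of N7-C1.

In this class one molecule passes through the saddle point; level, geometries and harmonic frequencies: B3LYP-D3(BJ)/def2-SVP; an ideal gas, 298.15 K, 1 atm; barriers count from the reactant at its lowest located minimum. The Gibbs free energy of activation is the electronic barrier plus the changes in zero-point energy and thermal enthalpy, plus the entropy term, which is minus the temperature times the change in entropy. This reaction's barrier: 41.3 kcal/mol in electronic energy, 39.4 kcal/mol in free energy; the correction is -1.9 kcal/mol. 329 reactions of the class are counted: their median correction is -1.6 kcal/mol, and four of five run from -2.4 kcal/mol to -1.1 kcal/mol; here it lies inside that range. Among these reactions a correction of -1.6 kcal/mol brought the electronic barrier to the one in free energy, within a margin of 0.8 kcal/mol, in at least four cases in five. What the median correction gives here, 39.7 kcal/mol, misses the computed 39.4 kcal/mol by 0.3 kcal/mol: inside the margin.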